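A methyl group and a hydrazinyl group sit next to the reacting atoms of the step `C[NH:7][CH2:6][C:3](NN)=[C:5]=[NH:4]>>[H]/[N:4]=[C:5](/[C:3](NN)=[CH2:6])[NH:7]C`. Its class: steps of two public data sets, computed anew, in which bonds between the same elements form, break and change their order in the same pattern. The reactant `C[NH:7][CH2:6][C:3](=[C:5]=[NH:4])NN` is an open chain with no ring. Its nitrogen N7 bears a methyl group and one hydrogen and is bonded to the methylene carbon C6. C6 is bonded in turn to C3, and C3 carries the hydrazinyl group through one of that group's two nitrogens. From C3 a cumulated unit runs on: C3 is double-bonded to C5, and C5 is double-bonded to the terminal nitrogen N4, which bears one hydrogen. C5 itself bears no hydrogen and no further group. The methyl carbon and the hydrazinyl nitrogens stand outside the labelled set, and neither group gains or loses a bond as drawn. No hydrogen changes its atom either. The step carries the methylamino nitrogen from one carbon of the chain to another: N7-C6 breaks and N7-C5 forms, one bond of each kind. C5-C3 drops to a single bond, and C3-C6 rises to a double bond. At the saddle point four of the five labelled atoms, N7, C6, C3 and C5, form a ring, and a bond whose computed order changes, the one from C5 to N4, lies outside it. N4 is drawn double-bonded to C5 on both sides of the arrow. In the product `[H]/[N:4]=[C:5](\[NH:7]C)[C:3](=[CH2:6])NN`, C6 is a terminal methylene group double-bonded to C3, and C5 now bears the methylamino nitrogen beside N4.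

Gas phase, electronic energies, barriers from the minimum at the reactant end of the path; the geometries come from B3LYP-D3(BJ)/def2-SVP. This step's barrier reads 43.2 kcal/mol at B3LYP/def2-SVP and 43.0 kcal/mol at B3LYP-D3(BJ)/def2-SVP, a move by -0.2 kcal/mol. The 181 steps of its class computed alike show -0.4 kcal/mol in the median for that change, eight of ten between -1.1 kcal/mol and +0.1 kcal/mol: this step lies inside that span. A small median move, -0.4 kcal/mol: what counts on a next step of this class computed alike is the allowance, 0.7 kcal/mol around the barrier at B3LYP/def2-SVP with the median added: it held in eight of ten or more of these steps. This step's own sum, 42.8 kcal/mol, misses its barrier at B3LYP-D3(BJ)/def2-SVP by 0.2 kcal/mol: within the allowance; taken as it is, the barrier at B3LYP/def2-SVP misses that at B3LYP-D3(BJ)/def2-SVP by 0.2 kcal/mol; this step is one of the 181 steps counted.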